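Start with the groups on the reacting atoms, which you can read straight from the drawing: `CC(=O)[C:6]#[N+:9][O-:1].C[C:3](C=O)=[CH2:4]>>CC(=O)[C:6]1=[N:9][O:1][CH2:4][C@@:3]1(C)C=O`. What stands on the left? A chain of three atoms, C6, N9 and O1, with C6-N9 drawn as a triple bond, a formal positive charge on N9 and a formal negative charge on O1. That is a nitrile oxide, and its carbon end, C6, bears an acetyl group. So one end of the chain is a carbon with a carbonyl group right next to it, and the other end is a bare oxygen. And the second molecule? Its double bond joins C3 to C4. C4 is a methylene end with two hydrogens. C3 bears a methyl group and a formyl group, so it has no hydrogen at all, and here too a carbonyl group stands right next to a reacting atom.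

What happens between them? Look at the right-hand side of the arrow. C6 is now bonded to C3, and O1 is now bonded to C4, so the two ends of the chain have added across the two ends of the double bond. Every heavy atom of both molecules is still there in the product. The product has a ring of five atoms, running C6, N9, O1, C4, C3, with a double bond between C6 and N9 and no formal charges left. The acetyl group stays on C6. C3 now holds four different carbon groups: C6, C4, the methyl group and the formyl group. It is a stereocentre, and the product is drawn with one configuration there. The path between these two ends passes one saddle point, and there the reacting atoms C6, N9, O1, C4 and C3 form a ring of five atoms. How high is that pass?

Each number in a solvent rests on single points at the gas-phase geometries, in electronic energy at B3LYP-D3(BJ)/def2-SVP, and is set against the gas phase; the barrier is counted from the complex of the two partners; up to 0.5 kcal/mol counts as about the same. The calculation gives this addition a barrier of 14.6 kcal/mol in the gas phase. In the conductor-like model acetonitrile lowers the barrier by 1.3 kcal/mol and toluene lowers it by 0.6 kcal/mol. In SMD acetonitrile lowers the barrier by 1.2 kcal/mol and toluene lowers it by 0.2 kcal/mol: the second counts as about the same as in the gas phase. For each solvent the two continuum models, the conductor-like one and SMD, give barriers within 0.5 kcal/mol of each other. Charges are IAO charges. The labelled atoms are C6, N9 and O1 of the three-atom chain and C3 and C4 of the double bond: C6-C3 and O1-C4 form, C6-N9 drops to a double bond, C3-C4 drops to a single bond, and N9-O1 is drawn single on both sides of the arrow. The labelled atoms bear 0.25 e less charge, whatever its sign, at the transition state than at the reactant end of the path. Take 100 steps computed alike whose labelled atoms bear over 0.10 e less charge, signs aside, at the transition state: acetonitrile in the conductor-like model lowers the barrier in 31 of them, leaves it about the same in 36 and raises it in 33; this step is among the 31 with the lower barrier; in SMD acetonitrile lowers this step's barrier.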